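The forecaster saw two drawings and a list of the bonds that change, and nothing from the calculation itself: neither an energy, nor a distance, nor a charge. The starting material is `c1ccc(O[C:1]([O:2][CH2:6][CH:9]=[CH2:3])=[CH2:8])cc1`. In it C1 carries two oxygens, the phenoxy oxygen and O2, and a terminal methylene group, C8. O2 in turn carries an allyl chain that runs C6, C9, C3. The product is `c1ccc(O[C:1](=[O:2])[CH2:8][CH2:3][CH:9]=[CH2:6])cc1`, a phenyl ester with a terminal alkene at the other end of its chain. Reading from one drawing to the other, C8-C3 forms and O2-C6 breaks. C1-O2 rises to a double bond and so does C6-C9, while C8-C1 drops to a single bond and C9-C3 does likewise. The reacting atoms form a ring of six atoms at the transition state, and the path treated here goes through the boat shape.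

From that much the forecaster reasoned toward a barrier. It reasoned that the second oxygen on C1 would support positive character growing at that carbon as the allyl group leaves O2, so that the step should be easier than for a plain allyl vinyl ether. Against this, the forecaster thought the boat would cost extra energy compared with a chair. Weighing the two, it guessed a barrier of middling height for a rearrangement of this kind.

For the geometry, the forecaster argued that the breaking of the carbon-oxygen bond would run somewhat in front of the making of the carbon-carbon bond. The new carbon-carbon contact was therefore expected to be still long at the top of the hill, and the carbon-oxygen bond was expected to be clearly stretched. On the position of the transition state the forecaster thought two pulls would work against each other. The ester was thought to be a good resting place in energy, which should push the transition state toward the reactant side. The stretched breaking bond should pull it the other way, in the forecaster's view. It concluded that the transition state would be central, with both bonds engaged and neither expected to be close to its final value.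

Now to the computed path, geometry first. The carbon-oxygen bond starts from an O2-C6 distance of 1.42 Å at the reactant end of the path, and the optimised saddle point has an O2-C6 distance of 1.91 Å at the transition state. On that bond, the forecast of 1.98 Å for O2-C6 came out 0.07 Å too long, which counts as a hit. The new carbon-carbon bond will end as a C8-C3 distance of 1.53 Å at the product end of the path. At the top of the path the two carbons are found with a C8-C3 distance of 2.55 Å at the transition state. The forecast of 2.30 Å for C8-C3 came out 0.25 Å too short.

Distances say how the atoms stand, and bond orders say how much bonding is there. A word on definitions: bond orders are Wiberg bond orders in the IAO basis and charges are IAO charges, at B3LYP-D3(BJ)/def2-SVP. At the saddle point the calculation finds an O2-C6 bond order of 0.44 at the transition state and a C8-C3 bond order of 0.24. Expressed as progress, O2-C6 stands at 53% of its change in bond order, and C8-C3 stands at 24% of its change in bond order. The four bonds that only shift their order can be read the same way: the structure shows a C1-O2 bond order of 1.36 and a C6-C9 bond order of 1.34, and beside them a C8-C1 bond order of 1.50 and a C9-C3 bond order of 1.61. For the two bonds that are made and broken, on average the two forming and breaking bonds stand at 38% of their change in bond order. Where that puts the saddle point along the path is the next question: the blind forecast that the transition state would be central does not hold: the transition state is early.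

That leaves the energies, and with them a convention: barriers are counted from the minimum at the reactant end of the path; unless something else is named they are given in electronic energy, in the gas phase, at ωB97M-V/def2-TZVP//B3LYP-D3(BJ)/def2-SVP. From end to end, the rearrangement has a reaction energy in electronic energy between the minima at the two ends of the path at ωB97M-V/def2-TZVP//B3LYP-D3(BJ)/def2-SVP in the gas phase that comes to -33.7 kcal/mol. The climb to the boat saddle point comes out as a barrier of 26.1 kcal/mol in electronic energy above the minimum at the reactant end of the path at ωB97M-V/def2-TZVP//B3LYP-D3(BJ)/def2-SVP in the gas phase. As to the height, the blind forecast of 28.0 kcal/mol for the barrier in electronic energy above the minimum at the reactant end of the path at ωB97M-V/def2-TZVP//B3LYP-D3(BJ)/def2-SVP in the gas phase came out 1.9 kcal/mol too high, which counts as a hit.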